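Here is our problem for the whiteboard: `[H]/N=[C:2]([C:6](/N)=N\[H])\[C:4](N)=[CH:9]/C>>[H]/N=[C:6](/N)[C@H:9](C)[C:4](N)=[C:2]=N`. How high is the barrier of this step, and how long are C6-C9 and C2-C6 at the transition state? For the convention, the level is B3LYP-D3(BJ)/def2-SVP in the gas phase and the energies are given in electronic energy, unless something else is named; a barrier is counted from the minimum at the reactant end of the path.

We start from what is drawn. In the reactant `[H]/N=[C:2]([C:6](/N)=N\[H])\[C:4](N)=[CH:9]/C` the amidine carbon C6 hangs on the imine carbon C2. C2 is joined to C4, and C4 carries an amino group and a double bond to C9, the carbon with the methyl group. In the product `[H]/N=[C:6](/N)[C@H:9](C)[C:4](N)=[C:2]=N` the amidine group sits on C9 and C2 has become the middle carbon of a cumulated unit. So the amidine carbon moves along the chain: C2-C6 breaks and C6-C9 forms, while C2-C4 rises to a double bond and C4-C9 drops to a single bond.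

What kind of transition state carries such a shift? The reacting atoms C2, C4, C9 and C6 form a ring of four atoms there, and the path has a single stage.

Where does the migrating carbon stand between its two partners? The optimised saddle point has C6-C9 at 2.11 Å and C2-C6 at 2.14 Å at the transition state. For reference, we have C2-C6 at 1.51 Å at the reactant end of the path, and then C6-C9 at 1.53 Å at the product end of the path.

How far have the two bonds changed? Here bond orders are Wiberg bond orders in the IAO basis and charges are IAO charges. In those terms, C6-C9 has covered 38% of the way to its product bond order at the transition state, while C2-C6 has covered 72% of the way to its product bond order.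

What does it cost to hold C6 between two carbons like this? The calculation gives a barrier of 96.3 kcal/mol in electronic energy above the minimum at the reactant end of the path at B3LYP-D3(BJ)/def2-SVP in the gas phase.

Answer: a barrier of 96.3 kcal/mol in electronic energy above the minimum at the reactant end of the path at B3LYP-D3(BJ)/def2-SVP in the gas phase; C6-C9 at 2.11 Å and C2-C6 at 2.14 Å at the transition state.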